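What changes in this molecule, bond by bond, and how high is the barrier?

Start with the groups that the reaction as drawn, `CO[C:5](=[CH2:2])[CH2:1][O:6][S@@:4](C)=O>>CO[C:5]([CH2:2][S@:4](C)(=O)=[O:6])=[CH2:1]`, places on its reacting atoms. The step drawn here, read from left to right, is a [2,3] rearrangement of an allyl sulfinate to an allyl sulfone. C5 carries a methoxy group and is joined to two methylene carbons, C2 by a double bond and C1 by a single bond. C1 bears O6, which links it to S4. S4 carries a methyl group and a second oxygen, doubly bonded. C2-S4 forms and C1-O6 breaks. C5-C1 rises to a double bond and C2-C5 drops to a single bond. O6-S4 rises to a double bond, and S4 in the product bears two doubly bonded oxygens, its methyl group and C2. At the saddle point C1, C5, C2, S4 and O6 form a ring of five atoms.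

One level throughout, B3LYP-D3(BJ)/def2-SVP, gas phase, geometries and harmonic frequencies included; in this class one molecule passes through the saddle point; each barrier is taken from the reactant at its lowest located minimum. The zero-point energy is the vibrational energy left at absolute zero; the saddle point's share less the starting point's is added to the electronic barrier. For this step the calculation gives 40.8 kcal/mol in electronic energy and 39.2 kcal/mol with zero-point energy: its correction is -1.6 kcal/mol. Over 48 counted steps of the class: a median correction of -1.1 kcal/mol, -1.4 kcal/mol to -0.9 kcal/mol for four in five; this step's correction lies under that range. Taking 1.1 kcal/mol off the electronic barrier of each of these steps gave the one with zero-point energy to within 0.3 kcal/mol in at least four cases in five: the margin to keep. The rule's answer for this step is 39.7 kcal/mol, the calculated barrier 39.2 kcal/mol; they part by 0.5 kcal/mol: outside the margin.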